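Which bonds have to be made and broken in `C=[C:3]1[O:4][C:9](=O)[C@@:5]1(C)c1ccccn1>>C=[C:3]=[C:5](C)c1ccccn1.O=[C:9]=[O:4]`, and what is each molecule on the two sides?

The step drawn here, read from left to right, is a loss of carbon dioxide from a 4-alkylidene beta-lactone to an allene.

Two bonds have to break, C5-C9 and O4-C3, and no bond forms between atoms that are unbonded on the left. Take the left side first, `C=[C:3]1[O:4][C:9](=O)[C@@:5]1(C)c1ccccn1`. This single molecule is built on a ring of four atoms, one of them an oxygen. C3 carries a methylene end through an exocyclic double bond, and its bond to the ring oxygen O4 is lost. C9 carries the carbonyl oxygen, and its bond to C5 is lost. C5 is a quaternary stereocentre: it bears a methyl group and a pyridine ring, attached through the ring carbon next to the nitrogen. On the right stand two molecules. The larger one, `C=[C:3]=[C:5](C)c1ccccn1`, is the allene, in which C5-C3 rises to a double bond and C3 stands between two double bonds. C5 is drawn with a fixed configuration on the left, and the allene carries no such mark. The other molecule, `O=[C:9]=[O:4]`, is carbon dioxide, made up of C9, O4 and the former carbonyl oxygen. In it, C9-O4 rises to a double bond.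

In this class one molecule becomes two; a reaction energy here is the product side's energy less the reactant side's, taken between the separate, relaxed molecules of the two sides; geometries, harmonic frequencies and energies are all computed at B3LYP-D3(BJ)/def2-SVP in the gas phase. A correction of -3.0 kcal/mol leads from this step's reaction energy of -2.1 kcal/mol in electronic energy to -5.1 kcal/mol with zero-point energy. The correction is a change in zero-point energy, the energy that every vibration keeps even at absolute zero: one molecule ends as two, so some vibrations have turned into free motion, and the product side holds less zero-point energy. Class aside, over 8,144 computed steps in which one molecule becomes two, none larger than 24 non-hydrogen atoms, the middle one of the corrections is -3.8 kcal/mol; four in five stay between -5.0 kcal/mol and -2.4 kcal/mol; for a step whose class is not counted, that gives: electronic reaction energy less 3.8 kcal/mol, margin 1.4 kcal/mol. In this class by itself 60 steps are counted: a median correction of -3.1 kcal/mol, with four in five from -3.3 kcal/mol to -2.9 kcal/mol; the step told here stands inside that range. The reaction energy with zero-point energy of a further step of this class is estimated by its electronic reaction energy less 3.1 kcal/mol, the margin being 0.2 kcal/mol, that range's farthest reach from its median; it is the correction's spread that the margin measures: how accurate the reaction energy is at this level is another matter. The coarser rule, worked on this step, gives -5.9 kcal/mol where the calculation has -5.1 kcal/mol: 0.8 kcal/mol apart, inside the coarser rule's margin of 1.4 kcal/mol. Worked with the class's median, -2.1 kcal/mol less 3.1 kcal/mol comes to -5.2 kcal/mol, 0.1 kcal/mol from the computed -5.1 kcal/mol, inside the class's margin of 0.2 kcal/mol; here the class's rule comes nearer.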